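`Cl[C:1]([CH:6]=[CH2:9])=[CH2:4].CO[C:5]1=[CH:3]CCC1=O`

Two carbon-carbon bonds have to be made here: C9-C3 forms and C4-C5 forms. Nothing is broken outright. Three double bonds give way instead: C9-C6 drops to a single bond, C1-C4 drops to a single bond, and C3-C5 drops to a single bond. Between them C6-C1 rises to a double bond.

The molecule carrying C1, C4, C6 and C9 is the chlorodiene `Cl[C:1]([CH:6]=[CH2:9])=[CH2:4]`, with the chlorine on C1. Its partner is `CO[C:5]1=[CH:3]CCC1=O`, a five-membered ring ketone whose ring double bond is C3-C5. The methoxy group stands on C5, and C5 is also the neighbour of the carbonyl carbon. The product `CO[C@:5]12C(=O)CC[C@H:3]1[CH2:9][CH:6]=[C:1](Cl)[CH2:4]2` has a new six-membered ring joined to the old five-membered one along C3-C5. C5 ends up with four carbon or oxygen neighbours, and C3 keeps its hydrogen.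

At the saddle point the reacting atoms form a ring of six atoms, and the approach is endo. The saddle point and the minima on both sides were optimised at B3LYP-D3(BJ)/def2-SVP, and every other level named below is a single point on those geometries.

How high is the climb to that saddle point? And how far does the answer depend on the level that is asked? A convention comes in at this point: energies are given in electronic energy at B3LYP-D3(BJ)/def2-SVP in the gas phase, unless something else is named, and a barrier is counted from the separated molecules.

The geometry's own level puts the step at a barrier of 10.7 kcal/mol in electronic energy above the separated molecules at B3LYP-D3(BJ)/def2-SVP in the gas phase. For the whole step it comes with a reaction energy of -38.7 kcal/mol in electronic energy between the separate, relaxed molecules of the two sides at B3LYP-D3(BJ)/def2-SVP in the gas phase.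

What is left when the dispersion term is taken out of this level? On the same geometries the calculation finds a barrier of 22.6 kcal/mol in electronic energy above the separated molecules at B3LYP/def2-SVP//B3LYP-D3(BJ)/def2-SVP in the gas phase. Said as a difference, at B3LYP-D3(BJ)/def2-SVP, in electronic energy, the D3(BJ) dispersion term lowers the barrier, counted from the separated molecules, by 11.8 kcal/mol.

Next comes the other basis set under the same functional and dispersion term, with a barrier of 16.4 kcal/mol in electronic energy above the separated molecules at B3LYP-D3(BJ)/def2-TZVP//B3LYP-D3(BJ)/def2-SVP in the gas phase. As for the shift, set against B3LYP-D3(BJ)/def2-SVP, B3LYP-D3(BJ)/def2-TZVP//B3LYP-D3(BJ)/def2-SVP raises the barrier, counted from the separated molecules, by 5.6 kcal/mol, both in electronic energy in the gas phase. The matching value for the whole step is a reaction energy of -30.5 kcal/mol in electronic energy between the separate, relaxed molecules of the two sides at B3LYP-D3(BJ)/def2-TZVP//B3LYP-D3(BJ)/def2-SVP in the gas phase.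

Then the other functionals, one after another. To begin with, set against B3LYP-D3(BJ)/def2-SVP, PBE0-D3(BJ)/def2-SVP//B3LYP-D3(BJ)/def2-SVP lowers the barrier, counted from the separated molecules, by 1.4 kcal/mol, both in electronic energy in the gas phase. The next level has a barrier of 19.2 kcal/mol in electronic energy above the separated molecules at M06-2X/def2-TZVP//B3LYP-D3(BJ)/def2-SVP in the gas phase. Against the starting value, set against B3LYP-D3(BJ)/def2-SVP, M06-2X/def2-TZVP//B3LYP-D3(BJ)/def2-SVP raises the barrier, counted from the separated molecules, by 8.5 kcal/mol, both in electronic energy in the gas phase. The remaining level yields a barrier of 17.9 kcal/mol in electronic energy above the separated molecules at ωB97X-D/6-311+G(d,p)//B3LYP-D3(BJ)/def2-SVP in the gas phase. Here set against B3LYP-D3(BJ)/def2-SVP, ωB97X-D/6-311+G(d,p)//B3LYP-D3(BJ)/def2-SVP raises the barrier, counted from the separated molecules, by 7.2 kcal/mol, both in electronic energy in the gas phase. Outside that comparison, ωB97M-V/def2-TZVP, which benchmarks usually find more accurate, gives this step a barrier of 20.1 kcal/mol and a reaction energy of -40.5 kcal/mol on the same geometries.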